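In `C1CC1[N+:6](=[CH2:7])[O-:3].CC[C:5]#[C:1]C(C)=O>>CC[C:5]1=[C:1](C(C)=O)[O:3][N:6](C2CC2)[CH2:7]1`, the groups on the reacting atoms can be read off directly. N6 carries a cyclopropyl ring, a formal positive charge, the methylene end C7 and the oxygen O3, which has a formal negative charge. On the other molecule, C5 carries an ethyl group and C1 an acetyl group, and these two carbons share a triple bond.

As drawn, from left to right, this step is a 1,3-dipolar cycloaddition of a nitrone to an alkyne.

What must change in the bonds? The new bonds are C7-C5 and O3-C1, and the product holds them in a five-membered ring of C5, C1, O3, N6 and C7. C7-N6 drops to a single bond, and C5-C1 is drawn triple on the left and double on the right. The acetyl group stays on C1, the ethyl group on C5 and the cyclopropyl ring on N6.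

Where was the saddle point located? The saddle point and the minima on both sides were optimised at B3LYP-D3(BJ)/def2-SVP, and at the saddle point the reacting atoms form a ring of five atoms. Each other level is a single point on those geometries.

How high is the barrier at each level, and what separates each number from that of the geometry's own level? Both questions are open.

The geometry's own level comes first. What follows is electronic energy at B3LYP-D3(BJ)/def2-SVP in the gas phase, with each barrier counted from the separated molecules, wherever nothing else is named. The two reactants face a 2.8 kcal/mol barrier in electronic energy above the separated molecules at B3LYP-D3(BJ)/def2-SVP in the gas phase. The next level assigns the step an 8.1 kcal/mol barrier in electronic energy above the separated molecules at B3LYP-D3(BJ)/def2-TZVP//B3LYP-D3(BJ)/def2-SVP in the gas phase. For the same saddle point, the third level has an 11.3 kcal/mol barrier in electronic energy above the separated molecules at M06-2X/def2-TZVP//B3LYP-D3(BJ)/def2-SVP in the gas phase. The fourth level leaves the step with an 11.0 kcal/mol barrier in electronic energy above the separated molecules at ωB97X-D/def2-TZVP//B3LYP-D3(BJ)/def2-SVP in the gas phase.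

What separates the two sides of the reaction at these levels? The step starts with a -51.9 kcal/mol reaction energy in electronic energy between the separate, relaxed molecules of the two sides at B3LYP-D3(BJ)/def2-SVP in the gas phase. The next level assigns it a -43.7 kcal/mol reaction energy in electronic energy between the separate, relaxed molecules of the two sides at B3LYP-D3(BJ)/def2-TZVP//B3LYP-D3(BJ)/def2-SVP in the gas phase. The third level has a -48.9 kcal/mol reaction energy in electronic energy between the separate, relaxed molecules of the two sides at M06-2X/def2-TZVP//B3LYP-D3(BJ)/def2-SVP in the gas phase. The fourth level ends the series with a -49.6 kcal/mol reaction energy in electronic energy between the separate, relaxed molecules of the two sides at ωB97X-D/def2-TZVP//B3LYP-D3(BJ)/def2-SVP in the gas phase.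

How far does each single-point barrier stand from the reference? Taking the levels in the same order, with B3LYP-D3(BJ)/def2-SVP as the reference, B3LYP-D3(BJ)/def2-TZVP//B3LYP-D3(BJ)/def2-SVP gives a barrier, counted from the separated molecules, that is 5.3 kcal/mol higher, in electronic energy in the gas phase. For the third level, with B3LYP-D3(BJ)/def2-SVP as the reference, M06-2X/def2-TZVP//B3LYP-D3(BJ)/def2-SVP gives a barrier, counted from the separated molecules, that is 8.5 kcal/mol higher, in electronic energy in the gas phase. For the fourth, with B3LYP-D3(BJ)/def2-SVP as the reference, ωB97X-D/def2-TZVP//B3LYP-D3(BJ)/def2-SVP gives a barrier, counted from the separated molecules, that is 8.2 kcal/mol higher, in electronic energy in the gas phase.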